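Start with the groups on the reacting atoms in `Brc1ccc([CH2:6][OH:8])cc1.C[C:5](CF)=[O:1]>>Brc1ccc([CH:6]=[O:8])cc1.C[C@H:5](CF)[OH:1]`. C6 carries the bromophenyl ring, the oxygen O8 with its hydrogen H8, and the hydrogen H6. C5 carries a methyl group, a fluoromethyl group and the doubly bound O1. The step drawn here, read from left to right, is an uncatalysed transfer of two hydrogens from an alcohol to a carbonyl group. Which bonds must change? H6-C5 and H8-O1 form, and H6-C6 and O8-H8 break. C6-O8 rises to a double bond, and C5-O1 drops to a single bond.

What should such a step cost? The forecaster reasoned that the exchange would be costly with no metal or acid to organise the partners. The forecaster expected that H6-C6 would be largely broken when H6-C5 was only partly made. The two polar transfers would also have to be synchronised. The bromophenyl group should help a little by stabilising positive character at C6, and the fluoromethyl group should make C5 more electrophilic. The forecaster expected those two aids to remove only part of the cost.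

And the reaction energy? The forecaster reasoned that trading a ketone carbonyl for an aldehyde carbonyl would normally be somewhat uphill, since it judged the ketone carbonyl to be the more stabilised. Aryl conjugation in the new aldehyde and the fluoromethyl group on the ketone should pull that back. The forecaster concluded that the step would be close to thermoneutral and very slightly uphill.

Now fix the convention: unless something else is named, barriers are counted from the separated molecules and given in electronic energy, in the gas phase, at ωB97M-V/def2-TZVP//B3LYP-D3(BJ)/def2-SVP. The calculation places the saddle point at a 26.6 kcal/mol barrier at ωB97M-V/def2-TZVP//B3LYP-D3(BJ)/def2-SVP in the gas phase, in electronic energy, above the separated molecules. The blind forecast of 42.0 kcal/mol for the barrier in electronic energy above the separated molecules at ωB97M-V/def2-TZVP//B3LYP-D3(BJ)/def2-SVP in the gas phase was 15.4 kcal/mol too high.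

How does that barrier read in other kinds of energy? Go one kind further and you reach a 23.8 kcal/mol barrier at ωB97M-V/def2-TZVP//B3LYP-D3(BJ)/def2-SVP in the gas phase, in electronic energy with zero-point energy, above the separated molecules. The next kind gives a 23.1 kcal/mol barrier at ωB97M-V/def2-TZVP//B3LYP-D3(BJ)/def2-SVP in the gas phase, in enthalpy, above the separated molecules. And free energy? Here you read a 36.6 kcal/mol barrier at ωB97M-V/def2-TZVP//B3LYP-D3(BJ)/def2-SVP in the gas phase, in free energy (harmonic, 1 atm), above the separated molecules. Treat the low modes another way and you find a 37.7 kcal/mol barrier at ωB97M-V/def2-TZVP//B3LYP-D3(BJ)/def2-SVP in the gas phase, in free energy (low modes after Grimme, 1 atm), above the separated molecules.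

The standard state of a free energy is the pressure or concentration to which every species is referred. Change that reference and you read a 34.7 kcal/mol barrier at ωB97M-V/def2-TZVP//B3LYP-D3(BJ)/def2-SVP in the gas phase, in free energy (harmonic, 1 M), above the separated molecules. Its partner is a 35.8 kcal/mol barrier at ωB97M-V/def2-TZVP//B3LYP-D3(BJ)/def2-SVP in the gas phase, in free energy (low modes after Grimme, 1 M), above the separated molecules.

From where do you count? The other zero is the complex that the two molecules form, and from it the calculation has a 35.5 kcal/mol barrier at ωB97M-V/def2-TZVP//B3LYP-D3(BJ)/def2-SVP in the gas phase, in electronic energy, above the complex of the two partners. Turn to free energy again and you see a 32.7 kcal/mol barrier at ωB97M-V/def2-TZVP//B3LYP-D3(BJ)/def2-SVP in the gas phase, in free energy (low modes after Grimme, 1 atm), above the complex of the two partners.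

Where does the step lead? The two sides show a -2.4 kcal/mol reaction energy at ωB97M-V/def2-TZVP//B3LYP-D3(BJ)/def2-SVP in the gas phase, in electronic energy, between the separate, relaxed molecules of the two sides. The blind forecast of 1.0 kcal/mol for the reaction energy in electronic energy between the separate, relaxed molecules of the two sides at ωB97M-V/def2-TZVP//B3LYP-D3(BJ)/def2-SVP in the gas phase was 3.4 kcal/mol too high. The path has a 0.6 kcal/mol reaction energy at ωB97M-V/def2-TZVP//B3LYP-D3(BJ)/def2-SVP in the gas phase, in electronic energy, between the minima at the two ends of the path. You also get a -1.9 kcal/mol reaction energy at B3LYP-D3(BJ)/def2-SVP in the gas phase, in electronic energy, between the minima at the two ends of the path.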